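`C/[N:3]=[C:5](C)/[C:2](O)=[CH:7]\N`

Start with the ring in which the bonds change: four atoms, N3, C5, C2 and C7. You can trace them in the open chain `C/[N:3]=[C:5](C)/[C:2](O)=[CH:7]\N`, where N3 is doubly bonded to C5, C5 is singly bonded to C2, and C2 is doubly bonded to C7. What has to happen for the chain to close? Look at the whole step, `C/[N:3]=[C:5](C)/[C:2](O)=[CH:7]\N>>C[N:3]1[C:5](C)=[C:2](O)[CH:7]1N`. The bond C7-N3 forms, and that closes a ring of four atoms. C2-C7 drops to a single bond. C2-C5 rises to a double bond. C5-N3 drops to a single bond.

Now make one change. In the hydroxy member, C2 carries a hydroxy group. In the hydrogen member, `C/[N:3]=[C:5](C)/[CH:2]=[CH:7]\N`, the same carbon carries a hydrogen, and everything else in the chain stays as it was: the methyl groups on N3 and C5, the amino group on C7. Where does the varied group sit? It stands on C2, an atom of the reacting ring that takes part in two of the changing bonds and that is the direct neighbour of C7, one end of the new bond.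

That leaves you with three questions. What does the group on C2 do to the height of the barrier? What does it do to the new bond at the saddle point? And where does the step end in each member?

Before any energy, fix the convention: energies are given in electronic energy at ωB97M-V/def2-TZVP//B3LYP-D3(BJ)/def2-SVP in the gas phase, unless something else is named, and a barrier is counted from the minimum at the reactant end of the path. For the barrier, the calculation gives a clear statement: going from the hydrogen member to the hydroxy member lowers the barrier in electronic energy above the minimum at the reactant end of the path at ωB97M-V/def2-TZVP//B3LYP-D3(BJ)/def2-SVP in the gas phase by 3.5 kcal/mol, from 51.4 kcal/mol to 47.9 kcal/mol.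

Next, look at the two saddle points side by side. A word on terms comes in here: the bond orders are of Wiberg's kind, in the IAO basis, at B3LYP-D3(BJ)/def2-SVP. The group stands next to C7. C7-N3 is the bond to ask about. How long is it, and how far has it come? According to the calculation, the two members are about the same in the C7-N3 distance and the share of its change in bond order that C7-N3 has made, all at the transition state. As for the place of the saddle point on the path, the transition state is early in both members.

And the end of the step? At the ring-closed products `CC1=C(O)C(N)N1C` and `CC1=CC(N)N1C`, the calculation finds that the reaction energy in electronic energy between the minima at the two ends of the path at ωB97M-V/def2-TZVP//B3LYP-D3(BJ)/def2-SVP in the gas phase for the hydrogen member, 24.1 kcal/mol, is higher than that for the hydroxy member, 17.2 kcal/mol.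

One check remains, the barriers at the level of the geometries themselves. There the calculation gives a 52.0 kcal/mol barrier in electronic energy above the minimum at the reactant end of the path at B3LYP-D3(BJ)/def2-SVP in the gas phase for the hydrogen member. Beside it stands a 48.6 kcal/mol barrier in electronic energy above the minimum at the reactant end of the path at B3LYP-D3(BJ)/def2-SVP in the gas phase for the hydroxy member.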